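Notes to self on the hydrogen shift in `O=CC#CCO`, which gives `OC=C=C=CO`. Labelled, the step is `O[CH2:8][C:5]#[C:9][CH:4]=[O:3]>>O[CH:8]=[C:5]=[C:9]=[CH:4][OH:3]`.

What sits where, as drawn. C8 is a saturated carbon that carries a hydroxyl group and the hydrogen H8. C8 is joined to C5, and C5 and C9 are the two carbons of the triple bond. C9 is joined to C4, the aldehyde carbon, whose oxygen is O3. So the chain runs C8, C5, C9, C4, O3, with H8 on one end and a carbonyl oxygen on the other.

What has to happen. C8-H8 breaks and O3-H8 forms. C8-C5 rises to a double bond. C9-C4 rises to a double bond as well. C5-C9 drops from a triple to a double bond, and C4-O3 drops to a single bond. The product is a chain of three cumulated double bonds with a hydroxyl group on each end. At the transition state the reacting atoms H8, C8, C5, C9, C4 and O3 make a ring of six atoms.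

Now the blind forecast, made from the structures alone. The forecaster reasoned that an intramolecular hydrogen shift over a conjugated chain would need no intermediate, so it expected a single concerted stage. The forecaster argued that the alkyne carbons want to be linear and would have to bend for H8 to bridge C8 and O3, and it expected this cost to come on top of stretching a carbon-hydrogen bond on a saturated carbon. The forecaster thought the hydroxyl group on C8 would help somewhat by weakening that bond. The forecaster judged that trading an aldehyde and an alkyne for a cumulated triene with two enol ends should make the step uphill. From that it expected a late transition state. It also expected C8-H8 to change before O3-H8.

Conventions before any number: what follows is electronic energy at B3LYP-D3(BJ)/def2-SVP in the gas phase wherever nothing else is named, with each barrier counted from the minimum at the reactant end of the path. Also, bond orders are Wiberg bond orders in the IAO basis.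

Walking the path from the reactant end, the thing to watch is where H8 stands between C8 and O3. At a point on the way up, 24% into the stretch of the path in which the bonds change, the electronic energy at B3LYP-D3(BJ)/def2-SVP in the gas phase stands at 37.1 kcal/mol above the minimum at the reactant end of the path; O3-H8 is 1.91 Å long (bond order 0.06), C8-H8 is 1.11 Å long (0.82).

Next, look at the same two bonds at the top of the profile. There, 51% into that stretch the energy stands at 55.8 kcal/mol; O3-H8 is 1.25 Å long (bond order 0.46), C8-H8 is 1.53 Å long (0.34).

Where is the saddle point on the path? The transition state comes at 51% of the stretch of the path in which the bonds change. On the position, the blind forecast that the transition state would be late does not hold: judged by how far the bond changes have come, the transition state is central.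

How do the two bonds to H8 share the work? C8-H8 is half changed at 48% of the stretch of the path in which the bonds change, and O3-H8 is half changed at 50% of that stretch. As to the sequence, the blind forecast that C8-H8 would change before O3-H8 along the path does not hold: along the path C8-H8 and O3-H8 change together.

The forecast that the path would run in one stage holds: along the path the bonds change in one stage.

Last question, how high is it? The path itself has a barrier in electronic energy above the minimum at the reactant end of the path at B3LYP-D3(BJ)/def2-SVP in the gas phase that comes to 55.8 kcal/mol. A single point on the same geometry yields a barrier in electronic energy above the minimum at the reactant end of the path at ωB97M-V/def2-TZVP//B3LYP-D3(BJ)/def2-SVP in the gas phase that comes to 59.9 kcal/mol. For the height, the blind forecast of 38.0 kcal/mol for the barrier in electronic energy above the minimum at the reactant end of the path at B3LYP-D3(BJ)/def2-SVP in the gas phase was 17.8 kcal/mol too low.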